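The methyl member: `C[C:1]#[N+:3][S-:8].C/[CH:7]=[N:5]/C>>C[C:1]1=[N:3][S:8][C@@H:7](C)[N:5]1C`. The hydrogen member: `[CH:1]#[N+:3][S-:8].C/[CH:7]=[N:5]/C>>C[C@@H:7]1[S:8][N:3]=[CH:1][N:5]1C`. The pair shown is made of two reactions of a single class: from left to right as drawn, a 1,3-dipolar cycloaddition of a nitrile sulfide to an imine each time.

One change separates the two: C1 carries a methyl group in the methyl member and a hydrogen atom in the hydrogen member. Left-hand side of each: two molecules. One is the nitrile sulfide, a chain C1-N3-S8 with a triple bond C1-N3, a positive charge on N3 and a negative charge on S8. The other is the imine, with a double bond N5-C7. Right-hand side of each: one neutral molecule, a five-membered ring of C1, N3, S8, C7 and N5. Two bonds form, C1-N5 and S8-C7. C1-N3 is a double bond on this side, and N5-C7 drops to a single bond. The changed group sits directly on C1, an atom whose bonds change: on the left at the carbon end of the chain, on the right on the ring carbon between N3 and N5.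

The four reaction energies are electronic energies, computed at B3LYP-D3(BJ)/def2-SVP; which member has the lower, that is the more negative, reaction energy is said only for differences above 1.0 kcal/mol; for both members the reaction energy is taken between the separate, relaxed molecules of the two sides, right-hand side less left-hand side; in the solvent model no structure is relaxed again: reactants and products stand as optimised in the gas phase. The reaction energies in the gas phase are -40.5 kcal/mol (the methyl member) and -44.4 kcal/mol (the hydrogen member); the hydrogen member's reaction energy is the lower of the two, by 3.9 kcal/mol. For the reaction energy in a conductor-like polarizable continuum model of acetonitrile the calculation returns -37.4 kcal/mol for the methyl member and -43.0 kcal/mol for the hydrogen member; the hydrogen member's reaction energy is the lower of the two, by 5.6 kcal/mol. The hydrogen member's reaction energy less the methyl member's equals the energy of an exchange on paper, in which the hydrogen member's reaction runs forwards and the methyl member's backwards. The step from the gas phase to the conductor-like model of acetonitrile changes the reaction energy of the methyl member by +3.1 kcal/mol and that of the hydrogen member by +1.4 kcal/mol; the difference was -3.9 kcal/mol and becomes -5.6 kcal/mol: a change of 1.7 kcal/mol. From 56 reactions of this class 67 pairs were formed and counted: one reaction energy shifts by 2.6 kcal/mol and a pair's difference by 1.8 kcal/mol (median sizes); in eight pairs out of ten the difference changes by 2.4 kcal/mol at most; a lower member can be named in the gas phase in 51 pairs: in the conductor-like model of acetonitrile the same member is lower in 48, the other in 1, and the call is too close in 2; this pair is part of that count. If the pair is a new one of this class, no correction is applied: the difference in the gas phase is taken over in the conductor-like model of acetonitrile, and eight times out of ten that misses by 2.4 kcal/mol or less; the lower member stays the lower in 48 of 51 pairs that can be ranked; the 1.8 kcal/mol of a difference compares with 2.6 kcal/mol for a reaction energy on its own: larger, though not double; the 2.4 kcal/mol reflects how the differences scatter, not how accurate the continuum model is. The rule, applied to this pair, misses by 1.7 kcal/mol, within the 2.4 kcal/mol allowed; in the gas phase as in the conductor-like model of acetonitrile, the lower reaction energy belongs to the hydrogen member.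

How often such an estimate holds was counted on some computed cases of the class; for further cases it may hold less often.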